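In `O[C:8](C[C:2]1([OH:9])CC[CH2:6]1)=[O:7]>>O[C:8]1([OH:7])C[C:2](=[O:9])CC[CH2:6]1` the bonds to be made are C8-C6 and O7-H9, and the bonds to be broken are C6-C2 and O9-H9. The class of this step gathers steps that start from one molecule, drawn from two public data sets and recomputed alike, in each of which, as here, a carbon-carbon bond forms, a hydrogen-oxygen bond forms, a carbon-carbon bond breaks, a hydrogen-oxygen bond breaks, a carbon-oxygen single bond becomes a double bond and a carbon-oxygen double bond becomes a single bond. The sorting looks at the changing bonds and at which of them share an atom, at nothing beyond in the molecule; the members hold up to 10 non-hydrogen atoms.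

The reactant is a four-membered carbon ring with a side chain on it. Ring carbon C2 carries the hydroxyl group that holds O9 and H9, and also a methylene leading to the carboxylic acid carbon C8. C8 bears the carbonyl oxygen O7 and a second, unlabelled oxygen with its hydrogen. C6 is a ring methylene bonded directly to C2, and the two remaining ring carbons are methylenes too. The ring bond C6-C2 breaks and C8-C6 forms, which puts C6 on the acid carbon. The O9-H9 bond breaks and O7-H9 forms, handing H9 from the alcohol oxygen to the carbonyl oxygen of the acid. C2-O9 rises to a double bond and C8-O7 drops to a single bond. At the saddle point the reacting atoms form a ring of six atoms. The product is a six-membered carbon ring: the old side-chain methylene now lies in it between C2 and C8, C2 is a ketone carbon, and C8 bears two hydroxyl groups and the bond to C6.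

The geometries come from B3LYP-D3(BJ)/def2-SVP; the barriers, electronic energies in the gas phase, count from the minimum at the reactant end of the path. 59.2 kcal/mol at B3LYP/def2-SVP, 57.5 kcal/mol at B3LYP-D3(BJ)/def2-SVP: this step's barrier moves by -1.7 kcal/mol between the two. Among the 178 steps of its class computed alike the median move is -0.9 kcal/mol; between -1.9 kcal/mol and 0.0 kcal/mol lie eight of ten: this step lies inside that span. The class's median move, -0.9 kcal/mol, is smaller than the allowance, so it is the allowance that counts; for a next step computed alike expect the barrier at B3LYP-D3(BJ)/def2-SVP within 1.0 kcal/mol of its barrier at B3LYP/def2-SVP plus the class's median: in the class itself that held for eight of ten or more of the steps. Taken as it is, this step's barrier at B3LYP/def2-SVP misses the one at B3LYP-D3(BJ)/def2-SVP by 1.7 kcal/mol; adding the median gives 58.3 kcal/mol and leaves 0.8 kcal/mol: within the allowance. This step is itself among the 178 steps counted.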